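Student: How high is the barrier for `COC(=O)[C:7](C)=[N+:3]=[N-:2].COCC[C:6]#[CH:8]>>COCC[C:6]1=[CH:8][N:2]=[N:3][C@:7]1(C)C(=O)OC`, and what does its transition state look like?

Tutor: The forecaster judged at first sight of these structures that the alkyne was essentially unactivated, and that it would bring nothing to lower the barrier. As drawn, from left to right, this step is a 1,3-dipolar cycloaddition of a diazo compound to an alkyne. Partner A is `COC(=O)[C:7](C)=[N+:3]=[N-:2]`, which bears N2, N3 and C7, and partner B is `[CH:8]#[C:6]CCOC`, which bears C6 and C8.

Let us read the drawing together before we go on. In the diazo molecule, C7 carries a methyl group and the ester group, and it is joined to N3, which in turn is joined to the terminal N2. In the alkyne, C6 carries the methoxyethyl chain and C8 carries a hydrogen. Two bonds form, C7-C6 and N2-C8, and the product holds a ring of five atoms: C7, C6, C8, N2 and N3. C7-N3 drops to a single bond, and C6-C8 is a double bond in the product.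

Now return to the reasoning from the structures. The forecaster reasoned that the methoxyethyl chain on C6 would act as a weak donor by induction alone. It expected a mediocre orbital match between the two molecules. It also reasoned that the methyl group on C7 would slightly raise the energy of the dipole. The forecaster argued that two separate molecules would lose translational and rotational freedom on meeting, and that this loss should come on top of the electronic barrier.

The forecaster then turned to the two new bonds. It argued that C7 was the softer and more substituted end of the dipole, and that C6 was the more polarizable alkyne carbon. It expected C7-C6 to be the shorter of the two new bonds at the transition state, and it expected N2-C8 to stay longer. The forecaster pictured both distances still beyond bonding length, and that should place the transition state early on the path.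

Let us take these points one at a time, beginning with the energy. Here the level is B3LYP-D3(BJ)/def2-TZVP//B3LYP-D3(BJ)/def2-SVP in the gas phase, energies are told in free energy (harmonic, 1 atm) and a barrier is measured from the separated molecules, save where something else is named.

The frontier orbitals are a good place to begin. In the calculation, partner A has the HOMO of partner A at -6.4 eV at B3LYP-D3(BJ)/def2-SVP and the LUMO of partner A at -1.8 eV at B3LYP-D3(BJ)/def2-SVP. Partner B has the HOMO of partner B at -7.0 eV at B3LYP-D3(BJ)/def2-SVP and the LUMO of partner B at 0.9 eV at B3LYP-D3(BJ)/def2-SVP. Pairing them across the two molecules, the gap from the HOMO of partner A to the LUMO of partner B at B3LYP-D3(BJ)/def2-SVP, 7.3 eV, is larger than the gap from the HOMO of partner B to the LUMO of partner A at B3LYP-D3(BJ)/def2-SVP, 5.2 eV.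

Next comes the price of reaching the saddle-point shape. The electronic distortion energy of partner A at B3LYP-D3(BJ)/def2-SVP in the gas phase, 20.5 kcal/mol, is larger than that of partner B, 14.8 kcal/mol. Set against that cost is the attraction between the two bent molecules, and the 20.5 kcal/mol of electronic energy to distort partner A, the 14.8 kcal/mol of electronic energy to distort partner B and the electronic interaction energy of -22.3 kcal/mol between them add up to the barrier of 13.0 kcal/mol in electronic energy above the separated molecules at B3LYP-D3(BJ)/def2-SVP in the gas phase. On the question of a surrounding medium, the barrier, counted from the separated molecules, rises by 2.3 kcal/mol on the way from the gas phase into the SMD (solvation model based on density) continuum model of acetonitrile, at B3LYP-D3(BJ)/def2-SVP, in electronic energy.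

Now for the full climb, which is the figure you asked about. Across the functionals, the barrier in free energy (harmonic, 1 atm) above the separated molecules in the gas phase, always with the saddle point and the minima on both sides as optimised at B3LYP-D3(BJ)/def2-SVP, comes to 29.0 kcal/mol at B3LYP-D3(BJ)/def2-SVP, 37.0 kcal/mol at M06-2X/def2-TZVP, 34.8 kcal/mol at ωB97M-V/def2-TZVP, 37.7 kcal/mol at ωB97X-D/def2-TZVP and 34.4 kcal/mol at B3LYP-D3(BJ)/def2-TZVP. The blind forecast of 29.0 kcal/mol for the barrier in free energy (harmonic, 1 atm) above the separated molecules at B3LYP-D3(BJ)/def2-TZVP//B3LYP-D3(BJ)/def2-SVP in the gas phase turned out 5.4 kcal/mol too low. The step as a whole comes to a -20.7 kcal/mol reaction energy in free energy (harmonic, 1 atm) between the separate, relaxed molecules of the two sides at B3LYP-D3(BJ)/def2-TZVP//B3LYP-D3(BJ)/def2-SVP in the gas phase.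

Let us now look at the saddle point itself. The path has a single stage. The optimised structure has C7-C6 measuring 2.30 Å at the transition state. The forecast of 2.25 Å for C7-C6 turned out 0.05 Å too short, which counts as a hit. Turning to the other new bond, the saddle point shows N2-C8 measuring 2.17 Å. The forecast of 2.55 Å for N2-C8 turned out 0.38 Å too long. For scale, the new ring closes with C7-C6 measuring 1.51 Å at the product end of the path and N2-C8 measuring 1.42 Å.

Distances are one measure, and electrons give us another. The bond orders are of Wiberg's kind, in the IAO basis and the charges are IAO charges, at B3LYP-D3(BJ)/def2-SVP. The bond order of C7-C6 at the transition state, 0.27, and that of N2-C8, 0.32, are about the same. The bonds already present in the two molecules stand at a C7-N3 bond order of 1.24 at the transition state, a C6-C8 bond order of 2.52 and an N3-N2 bond order of 2.28. As for charge, partner A has given up 0.05 e of charge at the transition state, and partner B has taken up 0.05 e of charge at the transition state.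

That leaves the question of how far along the path this point lies. C7-C6 has covered 28% of the way to its product bond order at the transition state, and N2-C8 has covered 29% of the way to its product bond order. On average the two forming bonds stand at 28% of their change in bond order, with a synchronicity of 0.98 at the transition state. The blind forecast that the transition state would be early holds: this is an early transition state. For steps of this kind the more reliable ωB97M-V/def2-TZVP puts the reaction energy about 8 kcal/mol lower than B3LYP-D3(BJ)/def2-TZVP does, which would make it about -29 kcal/mol in free energy for this step.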